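What could the forecaster see, and what stayed hidden? I start there. It saw the two drawn molecules, the product, the list of bonds that change, the method and the medium. It saw no energy, no distance, no bond order. I put myself in the same seat and read the drawings.

The whole reaction is `Cl[C:1]1=[CH:4][CH:8]=[CH:5]C1.N#C/[CH:2]=[CH:9]/Cl>>N#C[C@@H:2]1[C@@H:5]2C[C@@:1](Cl)([CH:4]=[CH:8]2)[C@H:9]1Cl`. To fix the names, partner A is `Cl[C:1]1=[CH:4][CH:8]=[CH:5]C1`, which bears C1, C4, C5 and C8, and partner B is `N#C/[CH:2]=[CH:9]/Cl`, which bears C2 and C9. Partner A is a five-membered carbon ring. It carries a chlorine on C1. The chain C1, C4, C8, C5 runs around that ring with two double bonds drawn in it, and a methylene group joins C5 back to C1. Partner B is a two-carbon alkene. C2 bears the cyano group and C9 bears a chlorine.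

Now the bookkeeping. C1-C9 forms. C5-C2 forms. C4-C8 rises to a double bond. C1-C4 drops to a single bond. C8-C5 drops to a single bond. C9-C2 drops to a single bond. The reacting atoms form a ring of six atoms at the transition state, and the path treated is the exo one. The product is `N#C[C@@H]1[C@H]2C=C[C@](Cl)(C2)[C@H]1Cl`, a bicycle with the methylene group as its bridge.

Next, the forecaster's reasoning. The forecaster reasoned that the cyano group would make the alkene hungry for electrons. It reasoned that a ring locked in the reactive shape should be a good partner for it. The barrier was therefore expected to be moderate. The forecaster thought that two chlorines meeting at the C1-C9 contact would push the barrier up again, toward the middle of the range it thought normal for this reaction type.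

On the lengths, the forecaster mistook C2 for the more electrophilic end of the alkene, which is in fact C9, the carbon farther from the cyano group. It reasoned that C5 would be the more open and more nucleophilic end of the ring chain. C5-C2 was expected to be the shorter of the two forming bonds at the saddle point. C1-C9, between two chlorinated carbons, was expected to be the longer one.

On the position, the forecaster reasoned that the reaction should release a good deal of heat. It concluded that the transition state would come early, with the new bonds expected to be still long against their product values.

That is the whole forecast. Now I go through the calculation, geometry ahead of energy.

I look at the chlorinated contact. The optimised saddle point has C1-C9 measuring 2.16 Å at the transition state. On this distance, the forecast of 2.45 Å for C1-C9 was 0.29 Å too long.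

Then the other contact. The same structure shows C5-C2 measuring 2.29 Å. The forecast of 2.15 Å for C5-C2 was 0.14 Å too short, which counts as a hit. Side by side, C1-C9 at the transition state, 2.16 Å, is shorter than C5-C2, 2.29 Å. The forecast that C5-C2 would be the shorter of the two does not hold. For scale I note the end of the path, with C1-C9 measuring 1.56 Å at the product end of the path and C5-C2 measuring 1.58 Å.

How far have the bonds come? I need a convention here: the charges are IAO charges and the bond orders are of Wiberg's kind, in the IAO basis, at B3LYP-D3(BJ)/def2-SVP. In these terms, C1-C9 has made 41% of its change in bond order at the transition state, and C5-C2 has made 35% of its change in bond order. I also note that on average the two forming bonds stand at 38% of their change in bond order. Along the whole route, along the path the bonds change in one stage. As to where the saddle point lies, the blind forecast that the transition state would be early holds: the saddle point is early.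

A word on electron flow before the energy. In the frontier orbitals, the gap from the HOMO of partner A to the LUMO of partner B at B3LYP-D3(BJ)/def2-SVP, 4.0 eV, is smaller than the gap from the HOMO of partner B to the LUMO of partner A at B3LYP-D3(BJ)/def2-SVP, 6.8 eV. At the saddle point, partner A has given up 0.16 e of charge at the transition state.

Now the energies, and their convention comes with them: barriers are counted from the separated molecules; unless something else is named they are given in enthalpy, in the gas phase, at ωB97M-V/def2-TZVP//B3LYP-D3(BJ)/def2-SVP. The overall change comes out as a -29.0 kcal/mol reaction energy in enthalpy between the separate, relaxed molecules of the two sides at ωB97M-V/def2-TZVP//B3LYP-D3(BJ)/def2-SVP in the gas phase. The climb to the saddle point is a barrier of 16.5 kcal/mol in enthalpy above the separated molecules at ωB97M-V/def2-TZVP//B3LYP-D3(BJ)/def2-SVP in the gas phase. For that height, the blind forecast of 16.5 kcal/mol for the barrier in enthalpy above the separated molecules at ωB97M-V/def2-TZVP//B3LYP-D3(BJ)/def2-SVP in the gas phase was exactly right, which counts as a hit.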